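At the reactant end of the path the two partners are still unbonded to each other, and the whole step is drawn as `CC(C)/[CH:7]=[N+:4](/C)[CH2-:5].CS[C:9]#[CH:3]>>CS[C:9]1=[CH:3][C@@H:7](C(C)C)[N:4](C)[CH2:5]1`. As drawn, from left to right, this step is a 1,3-dipolar cycloaddition of an azomethine ylide to an alkyne.

In the left-hand partner, C7 carries an isopropyl group and a hydrogen atom and is drawn with a double bond to N4. N4 carries a methyl group and a formal positive charge, and its third neighbour, the methylene end C5, carries a formal negative charge. The three atoms C7, N4 and C5 thus form a chain with two carbon ends. In the right-hand partner, C3 is a terminal carbon with one hydrogen atom, joined by a triple bond to C9, and C9 carries the methylthio group. These two carbons offer two ends as well.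

Two bonds form. C7-C3 joins the carbon bearing the isopropyl group to the terminal carbon, and C5-C9 joins the methylene end to the carbon bearing sulfur. The atoms N4, C7, C3, C9 and C5 then make up a ring of five atoms. In the drawn product C7-N4 has dropped to a single bond, C3-C9 is drawn double, and the formal charges are gone. C3 keeps its hydrogen atom, the methylthio group stays on C9, and C7 carries four different substituents.

Unless the sentence names something else, read every energy as electronic energy at B3LYP-D3(BJ)/def2-SVP in the gas phase and every barrier as measured from the complex of the two partners. Bond orders are Wiberg bond orders in the IAO basis.

Where on the path does the transition state lie? The transition state comes at 19% of the stretch of the path in which the bonds change. The pairs of atoms to watch are C7 with C3 and C5 with C9. The point at 19% of the stretch of the path in which the bonds change has an electronic energy at B3LYP-D3(BJ)/def2-SVP in the gas phase of 1.5 kcal/mol above the complex of the two partners, with 2.50 Å for C7-C3 (bond order 0.20), 2.62 Å for C5-C9 (0.16).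

How high is the barrier? The climb comes out as a 1.5 kcal/mol barrier above the complex of the two partners, in electronic energy at B3LYP-D3(BJ)/def2-SVP in the gas phase. Beside it stands a 2.3 kcal/mol barrier above the complex of the two partners, in electronic energy at ωB97M-V/def2-TZVP//B3LYP-D3(BJ)/def2-SVP in the gas phase.

How far have the two forming bonds come at the transition state, counted in bond order? The two forming bonds have made 14% of their change in bond order at the transition state, on average: by that measure (under 40% early, over 60% late) it is early; where it lies on the way, in per cent of the stretch, is another measure. The path has a single stage.

What do the distances C7-C3 and C5-C9 look like near the close of the stretch? The point at 98% of the stretch of the path in which the bonds change has an electronic energy at B3LYP-D3(BJ)/def2-SVP in the gas phase of 61.1 kcal/mol below the complex of the two partners, with 1.59 Å for C7-C3 (bond order 0.96), 1.59 Å for C5-C9 (0.95). The point at 98% of that stretch is not the path's end: its energy stands 18.2 kcal/mol above the minimum at the product end of the path. The step has a -79.3 kcal/mol reaction energy between the minima at the two ends of the path, in electronic energy at B3LYP-D3(BJ)/def2-SVP in the gas phase.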